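Start with what sits on the reacting atoms in `C[C:2]1=[N+:9]([O-:7])CCC1.C[N:3]=[CH2:6]>>C[C@@:2]12CCC[N:9]1[O:7][CH2:6][N:3]2C`: C2 carries a methyl group, N3 carries a methyl group too, and C6 is a methylene end. As drawn, from left to right, this step is a 1,3-dipolar cycloaddition of a nitrone to an imine.

What is each molecule? The nitrone is a five-membered ring of C2, N9 and three methylene carbons, with C2 double-bonded to N9, a formal positive charge on N9, and O7 on N9 with a formal negative charge. The imine is a small open molecule with N3 double-bonded to C6. Which bonds change, and between which atoms? You can read that off the product. Two bonds form: C2-N3 joins the ring carbon to the imine nitrogen, and O7-C6 joins the oxygen to the methylene end. C2-N9 drops to a single bond, and so does N3-C6. What becomes of C2? It bears no hydrogen in the product and is a stereocentre with the configuration as drawn. A new five-membered ring of C2, N3, C6, O7 and N9 stands beside the original ring, and the two share C2-N9. The formal charges on N9 and O7 are gone.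

Each barrier stands above the separated molecules; the structures are the gas-phase ones throughout, and a solvent model is laid on them in single-point calculations; every barrier here is an electronic energy at B3LYP-D3(BJ)/def2-SVP. The path computed for this step runs through the exo saddle point, though the endo one is lower in energy. For this step a barrier of 12.1 kcal/mol in the gas phase stands beside one of 16.3 kcal/mol in a conductor-like polarizable continuum model of acetonitrile; the shift with the change of medium is +4.2 kcal/mol. In the class as counted, 63 steps, the same change of medium shifts the barrier by +3.7 kcal/mol in the median, and by +2.4 kcal/mol to +4.8 kcal/mol in eight of ten; this step belongs to those counted and lies within that span. With a further step of the class in view, add 3.7 kcal/mol to the value in the gas phase, and the result estimates that step's barrier in the conductor-like model of acetonitrile, plus or minus 1.3 kcal/mol, the farthest that the span runs from its median; the margin speaks of the shift alone and leaves open whether the continuum model is right. This step's barrier by the rule is 12.1 kcal/mol plus 3.7 kcal/mol, which is 15.8 kcal/mol, while the conductor-like model of acetonitrile gives 16.3 kcal/mol, and that leaves 0.5 kcal/mol, inside the margin; with nothing added the gap would be 4.2 kcal/mol.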